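The same two molecules, the diene `C/[CH:7]=[CH:2]/[CH:6]=[CH2:4]` and the nitroalkene `C/[CH:3]=[CH:5]/[N+](=O)[O-]`, can join in four ways, and each way closes a cyclohexene ring. On the diene, C4 is the unsubstituted methylene end and C7 is the end that carries a methyl group. On the nitroalkene, C5 carries the nitro group and C3 carries a methyl group. The fork has two branches. One branch is the pairing of the ends. In the two meta paths the new bonds are C4-C5 and C7-C3, as in `C/[CH:7]=[CH:2]/[CH:6]=[CH2:4].C/[CH:3]=[CH:5]/[N+](=O)[O-]>>C[C@@H:7]1[CH:2]=[CH:6][CH2:4][C@H:5]([N+](=O)[O-])[C@H:3]1C`. In the two ortho paths the new bonds are C4-C3 and C7-C5, as in `C/[CH:7]=[CH:2]/[CH:6]=[CH2:4].C/[CH:3]=[CH:5]/[N+](=O)[O-]>>C[C@H:7]1[CH:2]=[CH:6][CH2:4][C@H:3](C)[C@H:5]1[N+](=O)[O-]`. The other branch is the shape of the approach, endo or exo, which leaves the pairing untouched and changes the relative configuration at the new stereocentres. In every path two bonds form, the reacting atoms make a ring of six atoms at the transition state, C6-C2 rises to a double bond, and C4-C6 and C2-C7 each drop to a single bond, as does the carbon-carbon double bond of the nitroalkene. The products are `C[C@H]1[C@H](C)C=CC[C@@H]1[N+](=O)[O-]` for endo meta, `C[C@H]1C=CC[C@H](C)[C@H]1[N+](=O)[O-]` for endo ortho, `C[C@@H]1C=CC[C@H](C)[C@H]1[N+](=O)[O-]` for exo ortho and `C[C@@H]1[C@H](C)C=CC[C@H]1[N+](=O)[O-]` for exo meta. Three questions are open. How evenly do the two new bonds close in each path? How high is each barrier? Which property of the transition states goes along with the barrier?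

The geometries come first, and for the words on bonds and charges the charges are IAO charges and the bond orders are of Wiberg's kind, in the IAO basis, at B3LYP-D3(BJ)/def2-SVP. The endo meta saddle point shows lengths of 2.28 Å for C4-C5 and 2.21 Å for C7-C3 at the transition state of the endo meta path. In the endo ortho path, C7-C5 at the transition state of the endo ortho path, 2.54 Å, is longer than C4-C3, 2.04 Å, and C4-C3 is further along than C7-C5 at the transition state of the endo ortho path. In the exo ortho structure, C4-C3 at the transition state of the exo ortho path, 2.07 Å, is shorter than C7-C5, 2.49 Å, and C4-C3 is further along than C7-C5 at the transition state of the exo ortho path. The exo meta saddle point has lengths of 2.33 Å for C4-C5 and 2.16 Å for C7-C3 at the transition state of the exo meta path. As for the place of these structures along the way, the transition state is early in all four paths.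

Now the energies, for which the level is ωB97M-V/def2-TZVP//B3LYP-D3(BJ)/def2-SVP in the gas phase and the energies are given in electronic energy, unless something else is named; a barrier is counted from the separated molecules. The calculation finds a barrier on the endo meta path of 18.3 kcal/mol in electronic energy above the separated molecules at ωB97M-V/def2-TZVP//B3LYP-D3(BJ)/def2-SVP in the gas phase. The endo ortho approach has a barrier on the endo ortho path of 16.8 kcal/mol in electronic energy above the separated molecules at ωB97M-V/def2-TZVP//B3LYP-D3(BJ)/def2-SVP in the gas phase. The exo ortho approach comes to a barrier on the exo ortho path of 15.7 kcal/mol in electronic energy above the separated molecules at ωB97M-V/def2-TZVP//B3LYP-D3(BJ)/def2-SVP in the gas phase. For the exo meta approach the computed value is a barrier on the exo meta path of 17.3 kcal/mol in electronic energy above the separated molecules at ωB97M-V/def2-TZVP//B3LYP-D3(BJ)/def2-SVP in the gas phase. Across the four, the lowest barrier in electronic energy above the separated molecules at ωB97M-V/def2-TZVP//B3LYP-D3(BJ)/def2-SVP in the gas phase in the series is 15.7 kcal/mol, on the exo ortho path, and the spread is a range of 2.6 kcal/mol between the lowest and the highest value of the barrier in electronic energy above the separated molecules at ωB97M-V/def2-TZVP//B3LYP-D3(BJ)/def2-SVP in the gas phase in the series. On the verdict, the exo ortho path is favoured over the endo ortho path, of the paths computed. Between these two, going from the exo ortho path to the endo ortho path raises the barrier in electronic energy above the separated molecules at ωB97M-V/def2-TZVP//B3LYP-D3(BJ)/def2-SVP in the gas phase by 1.1 kcal/mol, from 15.7 kcal/mol to 16.8 kcal/mol. With the exo shape kept and the pairing changed, going from the exo ortho path to the exo meta path raises the barrier in electronic energy above the separated molecules at ωB97M-V/def2-TZVP//B3LYP-D3(BJ)/def2-SVP in the gas phase by 1.6 kcal/mol, from 15.7 kcal/mol to 17.3 kcal/mol. For the two paths in the middle, the barrier in electronic energy above the separated molecules at ωB97M-V/def2-TZVP//B3LYP-D3(BJ)/def2-SVP in the gas phase on the exo meta path, 17.3 kcal/mol, and that on the endo ortho path, 16.8 kcal/mol, are about the same.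

The product side is a separate matter: in rising order of the reaction energy in electronic energy between the separate, relaxed molecules of the two sides at ωB97M-V/def2-TZVP//B3LYP-D3(BJ)/def2-SVP in the gas phase: the exo ortho path, -48.3 kcal/mol; the endo meta path, -47.0 kcal/mol, and the endo ortho path, -46.4 kcal/mol, and the exo meta path, -46.4 kcal/mol, about the same.

What remains is the distribution of charge at the saddle points. C7 is the methyl-bearing end of the diene, and its bonding partner changes with the pairing. The optimised structures carry a charge of -0.10 e on C7 at the transition state of the endo meta path, a charge of -0.07 e on C7 at the transition state of the endo ortho path and a charge of -0.06 e on C7 at the transition state of the exo ortho path. The fourth structure has a charge of -0.09 e on C7 at the transition state of the exo meta path. Does the charge on C7 go along with the barrier? Among the four paths, in every pair that differs in both, the lower barrier in electronic energy above the separated molecules at ωB97M-V/def2-TZVP//B3LYP-D3(BJ)/def2-SVP in the gas phase goes with the less negative charge on C7 at the transition state; in one further pair the barrier differs though that charge does not.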